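`C[C@H:2]1[CH:9]=[CH:3][CH2:8][O:5][S@:7]1=O`

Read off the drawing: the sultine is a six-membered ring of C2, C9, C3, C8, O5 and S7, with a methyl group and one hydrogen on C2, a second oxygen doubly bonded to S7 beside it, and two hydrogens on C8; C9 and C3 share the ring's double bond and carry one hydrogen each. The step as drawn: `C[C@H:2]1[CH:9]=[CH:3][CH2:8][O:5][S@:7]1=O>>C/[CH:2]=[CH:9]\[CH:3]=[CH2:8].O=[S:7]=[O:5]`.

As drawn, from left to right, this step is a retro-hetero-Diels-Alder loss of sulfur dioxide from a sultine to a diene.

Two bonds break: C2-S7 and C8-O5. The ring opens at both. C2-C9 rises to a double bond, C3-C8 rises to a double bond, C9-C3 drops to a single bond, and O5-S7 rises to a double bond. New are an open-chain diene, its methyl group on C2 cis to C3 across the new double bond and C8 a methylene end, and sulfur dioxide, with S7 now bearing two double-bonded oxygens.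

In this class one molecule passes through the saddle point; its barriers here are measured from the reactant at its lowest located minimum, at B3LYP-D3(BJ)/def2-SVP, gas phase, on that level's own geometries and harmonic frequencies. At absolute zero the vibrations still hold energy, the zero-point energy; its change up to the saddle point corrects the electronic barrier. This step's barrier: 23.5 kcal/mol in electronic energy, 21.8 kcal/mol with zero-point energy; the correction is -1.7 kcal/mol. 324 steps of the class are counted: their median correction is -1.7 kcal/mol, and four of five run from -1.9 kcal/mol to -1.5 kcal/mol; this step's correction lies inside that range. With 1.7 kcal/mol taken off, the electronic barrier met the barrier with zero-point energy within 0.2 kcal/mol in at least four of five counted steps; the same serves for a further step of the class. Checked on this step itself: 21.8 kcal/mol from the rule, 21.8 kcal/mol from the calculation, a distance of 0.0 kcal/mol, inside the margin.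

How often such an estimate holds was counted on some computed cases of the class; for further cases it may hold less often.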